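Which groups sit on or next to the reacting atoms? They can be read from the drawing: `O=C1CC[N+:8](=[CH2:1])[N-:2]1.c1csc([C:6]#[CH:9])c1>>O=C1CC[N:8]2[CH2:1][C:6](c3cccs3)=[CH:9][N:2]12`.

The step drawn here, read from left to right, is a 1,3-dipolar cycloaddition of an azomethine imine to an alkyne.

What does the azomethine imine carry? In `[CH2:1]=[N+:8]1CCC(=O)[N-:2]1`, a ring of five atoms holds N8 and N2 side by side. The methylene end C1 stands outside the ring, double-bonded to N8, which bears the formal positive charge. N2 bears the formal negative charge, and the ring's carbonyl group stands directly on it. Two ring methylene groups link that carbonyl carbon to N8.

What does the alkyne carry? In `[CH:9]#[C:6]c1cccs1`, C6 bears a thiophene ring, joined through the ring carbon next to sulfur. C9 is the terminal carbon and bears one hydrogen.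

Which bonds change? Two bonds form, C1-C6 and N2-C9. C1-N8 drops to a single bond, and C6-C9 drops to a double bond.

What is new in the product? `O=C1CC[N:8]2[CH2:1][C:6](c3cccs3)=[CH:9][N:2]12` holds a new ring of five atoms, which shares both nitrogens with the old ring. Both nitrogens are now neutral. C1 is a ring methylene group, and C9 bears N2 and its hydrogen.

Measured from the separated molecules, the two barriers share one level, B3LYP-D3(BJ)/def2-SVP, which also gave geometries and harmonic frequencies; each gas counts as ideal, 1 atm, 298.15 K; in this class two molecules meet at the saddle point. The Gibbs free energy of activation is the electronic barrier plus the changes in zero-point energy and thermal enthalpy, plus the entropy term, which is minus the temperature times the change in entropy. The correction of +13.8 kcal/mol carries this step's electronic barrier, 5.6 kcal/mol, to the barrier in free energy, 19.4 kcal/mol. +13.0 kcal/mol is the entropy term by itself: where two molecules moved and turned freely, one unit does so at the saddle point, and the rest has become vibration. With 392 of the class's steps counted the median correction is +13.9 kcal/mol; four in five range from +12.7 kcal/mol to +15.4 kcal/mol; the step told here lies inside that range. A margin of 1.5 kcal/mol around the electronic barrier plus 13.9 kcal/mol took in at least four in five of these steps: keep it for a further step. The rule's answer for this step is 19.5 kcal/mol, the calculated barrier 19.4 kcal/mol; they part by 0.1 kcal/mol: inside the margin.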